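Which bonds have to be made and broken in `CC(=O)[CH:4]=[N+:1]=[N-:5].CC[CH:6]=[S:2]>>CC[C@@H:6]1[N:5]=[N:1][C@@H:4](C(C)=O)[S:2]1`, and what barrier does this step have?

Two bonds have to be made: C4-S2 forms, and N5-C6 forms. Two drawn double bonds give up their second bond: C4-N1 drops to a single bond, and S2-C6 drops to a single bond. Every pair of atoms joined at the start is still joined at the end, and the link between N1 and N5 is drawn double on both sides of the arrow.

As drawn, from left to right, this step is a 1,3-dipolar cycloaddition of a diazo compound to a thiocarbonyl group.

Take the two molecules in turn. The diazo compound is a chain of three atoms, C4, N1 and N5, joined by two double bonds as drawn. N1 carries the formal positive charge and N5 the formal negative charge. C4 bears one hydrogen and an acetyl group, whose carbonyl carbon is bonded directly to C4. N5 stands at the end of the chain and bears no other group. The partner is propanethial: C6 is double-bonded to S2, and C6 bears one hydrogen and an ethyl group, while S2 is a terminal atom.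

The ends pair up this way: C4 takes S2, and N5 takes C6.

The product holds a new five-membered ring in which S2 links C4 and C6, and a double bond joins N1 and N5. The formal charges are gone. C4 keeps its hydrogen and acetyl group, C6 keeps its hydrogen and ethyl group, and each is a stereocentre with its configuration as drawn.

At the saddle point the reacting atoms form a ring of five atoms, with the acetyl group's carbonyl s-cis to the C4-N1 bond.

Gas phase, electronic energies, barriers from the separated molecules; the geometries come from B3LYP-D3(BJ)/def2-SVP. 5.0 kcal/mol at B3LYP-D3(BJ)/def2-SVP, 9.1 kcal/mol at ωB97M-V/def2-TZVP: this step's barrier moves by +4.1 kcal/mol between the two. Eight of ten of the 34 steps of its class computed alike show a move between +3.2 kcal/mol and +4.8 kcal/mol, with a median of +4.2 kcal/mol: this step lies inside that span. In eight of ten or more of these steps the class's median, added to the barrier at B3LYP-D3(BJ)/def2-SVP, gave the barrier at ωB97M-V/def2-TZVP to within 1.0 kcal/mol: on a next step of the class computed alike allow for that much. For this step too the sum came within the allowance: 9.2 kcal/mol, 0.1 kcal/mol from its barrier at ωB97M-V/def2-TZVP; taken as it is, the barrier at B3LYP-D3(BJ)/def2-SVP misses that at ωB97M-V/def2-TZVP by 4.1 kcal/mol; this step is one of the 34 steps counted.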